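The first thought on seeing `C(C)(C[C@@H]1NC(=O)[C@@H](N(C(/[CH:1]=[CH:2]/c2ccc(F)c(c2)F)=O)C1)CC(C)C)C.o1[cH:7][cH:5][cH:6][cH:4]1>>[CH:5]1=[CH:6][C@@H:4]2O[C@H:7]1[C@H:2](c1cc(F)c(cc1)F)[C@H:1]2C(=O)N1C[C@H](CC(C)C)NC([C@@H]1CC(C)C)=O` goes to the furan. The forecaster was shown the structures, the changing bonds, the method and what was asked, and no number. The forecaster reasoned that the furan would be a poor diene because it would have to give up its aromatic stabilisation. The forecaster judged the alkene of the substrate to be only moderately activated. It thought a tertiary amide a weaker acceptor than an ester or a nitrile because nitrogen donation would compete with the pull of the carbonyl group on the alkene. The aryl group on C2 should lose part of its conjugation with the alkene at the saddle point, although the forecaster assumed that the two fluorines would make the ring slightly electron-poor. The forecaster concluded that these features would all push the barrier up. The forecaster reasoned that polarisation by the amide carbonyl group would make the beta carbon C2 the electrophilic end. It expected the furan alpha carbon C7 to bond to C2 first, and it expected C2-C7 to be the shorter forming bond. Negative charge building at C1 should be stabilised by the carbonyl group. The aryl group on C2 could also stabilise charge or radical character at that end, and the forecaster reasoned that this would reduce the asynchronicity. The forecaster expected moderate asynchronicity between C2-C7 and C1-C4.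

This is a Diels-Alder reaction. In the product C2-C7 and C1-C4 are new bonds, C1-C2 drops to a single bond, C7-C5 and C6-C4 drop to single bonds and C5-C6 becomes a double bond, with the furan oxygen bridging C7 and C4. The neural network potential OrbMol v2 provided the coordinates and energies. The potential was trained to match ωB97M-V with def2-TZVPD. A small network taught on related steps at the potential's target DFT level corrected geometries and energies alike. Gas-phase electronic energy is meant, measured from the two partners' complex. The computation shows a barrier of 25.7 kcal/mol, and the blind forecast of 29.0 kcal/mol for the barrier lies 3.3 kcal/mol over the calculated value. Next comes an energy change of -4.6 kcal/mol between the minima at either end. GFN2-xTB supplied charges and Wiberg bond orders. The forming bonds show a C2-C7 bond order of 0.38 at the saddle and a C1-C4 bond order of 0.36. The alkene bond shows a C1-C2 bond order of 1.40. The furan ring shows a C7-C5 bond order of 1.29, a C5-C6 bond order of 1.56 and a C6-C4 bond order of 1.30. Distances complete the comparison. In the product the new bonds span a C2-C7 distance of 1.56 Å at the path's end and a C1-C4 distance of 1.57 Å at the product end of the path. For the bond at C2, the saddle point has C2-C7 measuring 2.07 Å at the transition state, and the guess of 2.10 Å for C2-C7 is 0.03 Å longer than the calculated value. On the C1 side, C1-C4 in the transition state, 2.14 Å, is longer than C2-C7, 2.07 Å, and the blind guess of 2.33 Å for C1-C4 at the saddle is 0.19 Å longer than the calculated value. The barrier starts from one arrangement and conformer of the partners, and a lower one is not ruled out. The carbonyl group on the alkene lies away from the diene (exo), and the other approach is not told here.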